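`C[N:9]=[N+:8]=[N-:6].COCC[C:7]#[CH:5]`

One group separates these two reactions: the methyl group on N9 of the azide `CN=[N+]=[N-]` becomes the ethyl group of `CCN=[N+]=[N-]`. The alkyne `C#CCCOC` is the same in both. To see what that group stands next to, take the methyl member with its labels: `C[N:9]=[N+:8]=[N-:6].COCC[C:7]#[CH:5]>>COCC[c:7]1[n:9](C)[n:8][n:6][cH:5]1`. Two bonds form, N9-C7 and N6-C5, and the product carries a ring of five atoms. N9 is one of the atoms that receives a new bond, and the varied group sits directly on it. N6 is the far terminus of the azide, with N8 between the two. On the alkyne, C7 bears the methoxyethyl chain and C5 bears a hydrogen. C7-C5 is drawn as a triple bond in the alkyne and as a ring bond in the product.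

What has to be known? Does one extra carbon on a reacting nitrogen touch the barrier at all? If it does, is the effect confined to N9-C7, or does it reach N6-C5 at the other end of the azide? And does the end of the step move with it?

Any energy needs its terms stated, and here the level is ωB97M-V/def2-TZVP//B3LYP-D3(BJ)/def2-SVP in the gas phase, the energies are given in electronic energy and a barrier is counted from the separated molecules, unless something else is named. The first question then has its answer: from the methyl member to the ethyl member the barrier in electronic energy above the separated molecules at ωB97M-V/def2-TZVP//B3LYP-D3(BJ)/def2-SVP in the gas phase goes down by 1.6 kcal/mol, from 22.3 kcal/mol to 20.7 kcal/mol.

A pair of barriers says nothing yet about the bonds themselves, and those have to be examined member by member. For that a measure is needed: by bond order is meant the Wiberg bond order in the IAO basis, by charge the IAO charge, at B3LYP-D3(BJ)/def2-SVP. The bond to ask about is N9-C7, on the atom that carries the group, and its partner in the comparison is N6-C5. In the methyl member, N6-C5 and N9-C7 are about equally far along at the transition state of the methyl member. For the ethyl member, N6-C5 and N9-C7 are about equally far along at the transition state of the ethyl member.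

How far along the path do the two saddle points stand? The transition state is early in both members. A sceptic still wants the finer measures: the share of bond change made, the charges on the four atoms taking new bonds, the evenness of the change. Do any of these separate the members? In the calculation, the two members are about the same in the mean share of their change in bond order that the two forming bonds have made, the charge on N9, the charge on N6, the charge on C7, the charge on C5 and the synchronicity, all at the transition state.

Next comes the end of the step, the triazoles `COCCc1cnnn1C` and `CCn1nncc1CCOC`. Does the extra carbon register there? Computed for both sides, the reaction energy in electronic energy between the separate, relaxed molecules of the two sides at ωB97M-V/def2-TZVP//B3LYP-D3(BJ)/def2-SVP in the gas phase for the methyl member, -76.4 kcal/mol, and that for the ethyl member, -76.4 kcal/mol, are about the same.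

One check remains. Does the difference between the members hang on the method used for the energies? Read at the level of the geometries, the barrier in electronic energy above the separated molecules at B3LYP-D3(BJ)/def2-SVP in the gas phase for the ethyl member, 14.4 kcal/mol, is lower than that for the methyl member, 15.9 kcal/mol.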